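As a synthetic chemist I read the groups on the reacting atoms straight off the drawing: `N(Cc1cc2c(cc1)nc(nc2O)C)(C[C:9]#[CH:4])c1cc(ccc1)CC.c1cc(ccc1C[N:7]=[N+:2]=[N-:3])F>>c1c(cc2c(c1)nc(C)nc2O)CN(C[c:9]1[cH:4][n:3][n:2][n:7]1Cc1ccc(cc1)F)c1cc(CC)ccc1`. On the substrate, C4 is the terminal alkyne carbon and carries a hydrogen and nothing else. C9, its partner in the triple bond, carries a methylene group. That methylene is bonded to an amine nitrogen, and the same nitrogen holds the ethyl-substituted phenyl ring and a second methylene to the fused ring system with its hydroxyl and methyl groups. On the fluorobenzyl azide, N7 carries the benzyl methylene, N2 is the central nitrogen, and N3 is the bare tip of the chain.

Read left to right, the step is a cycloaddition of an azide to a terminal alkyne that gives the 1,5-triazole.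

The new bonds are C4-N3 and C9-N7. C4-C9 is drawn as a triple bond in the reactant and as a ring bond in the product. N7-N2 and N2-N3 are drawn as double bonds in the azide and as ring bonds in the product. The product holds a new five-membered ring, with the fluorobenzyl group on one ring nitrogen and the methylene of the substrate on the adjacent ring carbon.

That leaves several things open. Do the two new bonds stand at equal distance in the transition state, or is one of them tighter? What happens meanwhile to the bonds of the alkyne and the azide? Which partner gives up electrons? How large is the barrier? OrbMol v2 (a neural network potential) produced coordinates and energies. The potential approximates ωB97M-V/def2-TZVPD. Geometries and energies both include a correction from a small network trained on like steps at the potential's target DFT level.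

Distances come up for a start. C4-N3 at the saddle, 2.15 Å, and C9-N7, 2.13 Å, are about the same. The finished ring has C4-N3 at 1.36 Å at the path's end and a C9-N7 distance of 1.35 Å at the path's end.

Now the bonding in that same structure. Here, charges and Wiberg bond orders stem from GFN2-xTB. The two new bonds show a bond order of 0.27 for C4-N3 in the transition structure and a bond order of 0.23 for C9-N7. The triple bond of the substrate shows a bond order of 2.59 for C4-C9. The azide chain shows a bond order of 1.49 for N7-N2 and a bond order of 2.05 for N2-N3.

Which way does charge go between the partners? The substrate has given up electron density at the transition state, and the fluorobenzyl azide has taken up electron density at the saddle point.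

Then the energy, the number a chemist planning this coupling asks about. Throughout, numbers mean gas-phase electronic energy, measured from the partners' complex. For this step the calculation gives an activation barrier of 25.8 kcal/mol. And where does the step come out? The triazole product comes with a reaction energy of -67.9 kcal/mol between the two end minima. Just one starting conformer and arrangement of the partners was followed.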